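Question: for the addition of `[O-:3][N+:4]#[C:8]Cl` to `COC(=O)[C:7]#[C:2]C(F)(F)F` that gives `COC(=O)c1c(Cl)noc1C(F)(F)F`, how high is the barrier, how long are the two forming bonds at the saddle point, and where on the path does that saddle point lie?

On seeing the structures, the forecaster thought of a dipolar cycloaddition in which a three-atom unit closes a ring onto a triple bond. The forecaster reasoned that both molecules are short of electrons, so that the orbital match should be imperfect. It reasoned that such additions onto activated triple bonds would still run readily. From this the forecaster concluded that the barrier should be neither small nor forbidding, and it expected the trifluoromethyl and ester groups to push it up further. On the geometry, the forecaster argued that the carbon-carbon contact joins the bigger end lobes of both molecules, so that this bond would be the tighter of the two at the saddle point. The forecaster pictured the carbon-oxygen contact as the more stretched one, and it thought that the ester group would polarise the triple bond in a way that adds to the difference. The forecaster assumed that a great amount of energy would be set free when the ring closes, so that the saddle point should come early.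

Now the structures as drawn. C8 carries the chlorine and is joined to N4, which is joined to O3. C7 carries the ester group and C2 the trifluoromethyl group. C8-C7 forms and O3-C2 forms, which closes the ring. To fix the names, partner A is `[O-:3][N+:4]#[C:8]Cl`, which bears O3, N4 and C8, and partner B is `COC(=O)[C:7]#[C:2]C(F)(F)F`, which bears C2 and C7. At the saddle point the reacting atoms O3, N4, C8, C7 and C2 make up a ring of five.

The geometry comes before any energy. The optimised saddle point has C8-C7 measuring 2.33 Å at the transition state. On this carbon-carbon distance, the forecast of 2.20 Å for C8-C7 was 0.13 Å too short, which counts as a hit. The other contact appears in the same structure as O3-C2 measuring 2.26 Å. The forecast of 2.60 Å for O3-C2 was 0.34 Å too long. The guess that the carbon-carbon contact would be the tighter of the two did not hold, as O3-C2 is the shorter.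

How far have the bonds come at that point? A word on the measure: by bond order is meant the Wiberg bond order in the IAO basis, at B3LYP-D3(BJ)/def2-SVP. In the calculation, C8-C7 has covered 17% of the way to its product bond order at the transition state, and O3-C2 has covered 16% of the way to its product bond order. The triple bond of partner B keeps a bond order of 2.53 for C7-C2. As to the place of the saddle point on the path, the blind forecast that the transition state would be early holds: the saddle point is early.

The cost of reaching this geometry can be divided between the two molecules. For what comes next, energies are given in electronic energy at ωB97M-V/def2-TZVP//B3LYP-D3(BJ)/def2-SVP in the gas phase, unless something else is named, and a barrier is counted from the complex of the two partners. Split in this way, the 11.7 kcal/mol of electronic energy to distort partner A, the 5.4 kcal/mol of electronic energy to distort partner B and the electronic interaction energy of -14.0 kcal/mol between them add up to the barrier of 3.1 kcal/mol in electronic energy above the separated molecules at B3LYP-D3(BJ)/def2-SVP in the gas phase. The whole step ends with a reaction energy in electronic energy between the minima at the two ends of the path at ωB97M-V/def2-TZVP//B3LYP-D3(BJ)/def2-SVP in the gas phase that comes to -93.6 kcal/mol. What remains of the question is the climb itself, for which the calculation gives a barrier in electronic energy above the complex of the two partners at ωB97M-V/def2-TZVP//B3LYP-D3(BJ)/def2-SVP in the gas phase that comes to 10.6 kcal/mol. Against that figure, the blind forecast of 13.0 kcal/mol for the barrier in electronic energy above the complex of the two partners at ωB97M-V/def2-TZVP//B3LYP-D3(BJ)/def2-SVP in the gas phase was 2.4 kcal/mol too high.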